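The reactant `C[N:4](C/[C:3](N)=[CH:8]/O)[CH:5]=O` is an open chain. N4 carries a methyl group, the formyl carbon C5 and a methylene group that leads on to C3. C3 bears an amino group and is doubly bonded to C8, which holds a hydroxyl group. The product `C[N:4]1C[C@@:3]1(N)[C@H:8](O)[CH:5]=O` contains a three-membered ring made of N4, the methylene carbon and C3, and the formyl group now stands on C8. Reading one drawing against the other gives the bond changes. C5-C8 forms and N4-C3 forms, while N4-C5 breaks, and C3-C8 drops to a single bond. The formyl group thus migrates from nitrogen to carbon while the nitrogen closes onto the neighbouring carbon, and the four reacting atoms N4, C5, C8 and C3 make up a ring of four atoms at the transition state.

How high is the barrier of such a rearrangement, and what can be said about it from related reactions alone? That question needs a set of reactions to compare with.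

The members of the class share this much: C5-C8 and N4-C3 form, N4-C5 breaks, and C3-C8 changes its bond order, from one reactant molecule, in the RGD1 data set, computed anew at B3LYP-D3(BJ)/def2-SVP. Nothing else is shared by rule. The numbers of the class are counted over the 32 reactions of this class from the RGD1 data set that we have computed anew, each with a path of our own that joins its two ends.

Energies enter the discussion at this point, and the level is ωB97M-V/def2-TZVP//B3LYP-D3(BJ)/def2-SVP in the gas phase and the energies are given in electronic energy, unless something else is named; a barrier is counted from the minimum at the reactant end of the path. How closely does such a card come to the barriers of its own members? The test over the set yields a mean absolute error of 11.9 kcal/mol for the card's own estimate of the barrier in electronic energy (the median of the other members), each member left out in turn. With that reliability stated, the anchor can be given: the computed set has a median barrier of the class of 79.4 kcal/mol in electronic energy above the minimum at the reactant end of the path. Its upper region is marked by a 90th-percentile barrier of the class of 103.4 kcal/mol.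

What does the card say for the present formyl shift? Here the class card's estimate of 79.5 kcal/mol for the barrier in electronic energy above the minimum at the reactant end of the path at ωB97M-V/def2-TZVP//B3LYP-D3(BJ)/def2-SVP in the gas phase, made without this reaction, came out 21.8 kcal/mol too high. The estimate is a statistic and is no calculation of this molecule. For the reaction itself, the path located between the two drawn minima has a 57.7 kcal/mol barrier in electronic energy above the minimum at the reactant end of the path at ωB97M-V/def2-TZVP//B3LYP-D3(BJ)/def2-SVP in the gas phase. The aziridine product lies at a reaction energy of 26.4 kcal/mol in electronic energy between the minima at the two ends of the path at ωB97M-V/def2-TZVP//B3LYP-D3(BJ)/def2-SVP in the gas phase.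

The geometry of the saddle point can be treated in the same manner, bond by bond. Over the set, the transition states show a median C5-C8 length of 1.62 Å at the transition states of the class, a median N4-C3 length of 1.89 Å and a median N4-C5 length of 1.64 Å. How do the estimates derived from them compare with the optimised saddle point of this reaction? For the new carbon-carbon bond, the class card's estimate of 1.62 Å for C5-C8 at the transition state, made without this reaction, came out exactly right. For the ring-closing bond, the class card's estimate of 1.89 Å for N4-C3 at the transition state, made without this reaction, came out 0.21 Å too short. For the bond that releases the formyl group, the class card's estimate of 1.61 Å for N4-C5 at the transition state, made without this reaction, came out 0.19 Å too short. The optimised structure itself has lengths of 1.62 Å for C5-C8 and 2.10 Å for N4-C3 and 1.80 Å for N4-C5 at the transition state. Of the two bonds to nitrogen, N4-C3 at the transition state, 2.10 Å, is longer than N4-C5, 1.80 Å.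

How far has each of the three bonds come at that point? For this question bond orders are Wiberg bond orders in the IAO basis, at B3LYP-D3(BJ)/def2-SVP. On that scale C5-C8 is further along than N4-C5 at the transition state, and at the transition state, N4-C3 is less advanced than N4-C5. As to its place along the path, this is a central transition state.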